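How close do the two reacting carbons stand at the transition state? I write the step down before anything else: `c12c(n(c(C)c2Cc2ccc(=O)n(c2)Cc2c(c(F)ccc2)F)[CH:5]C)ccc(F)c1.[CH:8](C#N)=[CH2:2]>>c1(cccc(Cn2c(ccc(c2)Cc2c(C)n(c3c2cc(cc3)F)[C@@H:5](C)[CH2:2][CH:8]C#N)=O)c1F)F`

What happens here is an attack of a carbon radical on an alkene that bears an acceptor group.

I read the substrate now. C5 carries one hydrogen and a methyl group, and it sits on the ring nitrogen. That gives C5 three bonds, and it holds the unpaired electron. Next I read the acrylonitrile. C2 is the terminal methylene carbon. C8 carries one hydrogen and the cyano group.

I count the changes. One bond forms: C5-C2. C2-C8 falls to a single bond. In the product, C8 holds the unpaired electron, right beside the cyano group. So two questions stand open. How long is C5-C2 at the saddle point? How much has C2-C8 stretched there?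

I take the new bond now. The calculation shows C5-C2 measuring 2.24 Å at the saddle, against C5-C2 at 1.55 Å at the product end. I turn to the old double bond. I line up three pictures: C2-C8 at 1.33 Å at the path's reactant end, C2-C8 at 1.36 Å at the saddle, C2-C8 at 1.49 Å in the path's last minimum.

Geometry is done. Now the energy. How high is the barrier, and where does the step come out? I fix the setting once: counting starts at the two partners' complex, in gas-phase electronic energy. Both geometries and energies were obtained with the neural network potential OrbMol v2. I commit to the height: the step has a barrier of 6.0 kcal/mol. For the overall change I write down a -20.0 kcal/mol reaction energy from one end of the path to the other. Just one starting arrangement and conformer of the partners was followed. The potential mimics ωB97M-V with def2-TZVPD.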